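`C=[C:9]1[CH:3]=[C:4](O)O[CH2:6]1`

Let us start with the bookkeeping, and you can check it against the drawing as we go. One bond has to be made, C6-C4, and one has to be broken, C6-C9. The reactant is `C=[C:9]1[CH:3]=[C:4](O)O[CH2:6]1`, a ring of five atoms in which the methylene carbon C6 is bonded to the ring oxygen on one side and to C9 on the other. C9 also carries a methylene group outside the ring. C3 links C9 to C4, and C4 bears the hydroxyl group and the ring oxygen.

What does the product look like? It is `C=[C:9]=[CH:3][C@@:4]1(O)O[CH2:6]1`. C6 is now attached to C4, so C6, C4 and the oxygen make a ring of three atoms. C9 is left in an open chain, doubly bonded to its outer methylene carbon and to C3. In the drawing C9-C3 rises to a double bond, and C4-C3 drops to a single bond. The whole reaction is `C=[C:9]1[CH:3]=[C:4](O)O[CH2:6]1>>C=[C:9]=[CH:3][C@@:4]1(O)O[CH2:6]1`.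

Which atoms take part at the saddle point? C6, C9, C3 and C4, and they form a ring of four atoms there: C6 moves from one end of the three-carbon unit to the other.

That leaves you with questions the drawing cannot settle. How high is the climb? Where on the path does the transition state lie? How do the two bonds at C6 stand relative to each other there?

Two conventions are needed to read what comes. On the quantities that describe bonding, the charges are IAO charges and the bond orders are of Wiberg's kind, in the IAO basis. On the energies, the level is B3LYP-D3(BJ)/def2-SVP in the gas phase and the energies are given in electronic energy, unless something else is named; a barrier is counted from the minimum at the reactant end of the path.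

Now walk along the path from the reactant end, and keep your eye on C6 and its two carbon partners. In the calculation, at 3% of the stretch of the path in which the bonds change the electronic energy at B3LYP-D3(BJ)/def2-SVP in the gas phase is 34.7 kcal/mol above the minimum at the reactant end of the path, with C6-C4 at 2.15 Å (bond order 0.02), C6-C9 at 1.85 Å (0.90).

Where is the top? The computed path shows that the transition state comes at 63% of the stretch of the path in which the bonds change. Look at the same two distances there: at 63% of the stretch of the path in which the bonds change the electronic energy at B3LYP-D3(BJ)/def2-SVP in the gas phase is 90.4 kcal/mol above the minimum at the reactant end of the path, with C6-C4 at 1.93 Å (bond order 0.45), C6-C9 at 2.46 Å (0.27). How do the two bonds compare at that point? C6-C9 is further along than C6-C4 at the transition state. As for the position of the saddle point, judged by how far the bond changes have come, the transition state is late. And does the path have separate phases? Here along the path the bonds change in one stage.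

So how high is it? The path's own level yields a barrier in electronic energy above the minimum at the reactant end of the path at B3LYP-D3(BJ)/def2-SVP in the gas phase that comes to 90.4 kcal/mol. A single-point energy on the same geometries returns a barrier in electronic energy above the minimum at the reactant end of the path at ωB97M-V/def2-TZVP//B3LYP-D3(BJ)/def2-SVP in the gas phase that comes to 92.2 kcal/mol.

Go on past the top to the product end and look once again at where C6 sits between C4 and C9: at 99% of the stretch of the path in which the bonds change the electronic energy at B3LYP-D3(BJ)/def2-SVP in the gas phase is 64.1 kcal/mol above the minimum at the reactant end of the path, with C6-C4 at 1.61 Å (bond order 0.88), C6-C9 at 2.64 Å (0.02).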